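`C[C@@:5]1(c2ccc(C#N)cc2)[CH2:9][C:8](=O)[O:1]1>>C[C:5](c1ccc(C#N)cc1)=[CH2:9].O=[C:8]=[O:1]`

`CCC[C@@:5]1(C)[CH2:9][C:8](=O)[O:1]1>>CCC[C:5](C)=[CH2:9].O=[C:8]=[O:1]`

Read from left to right, both reactions drawn here are of one class: each is a loss of carbon dioxide from a beta-lactone ([2+2] cycloreversion to an alkene).

One group differs between the two starting beta-lactones: the 4-cyanophenyl member carries a 4-cyanophenyl group on C5 where the propyl member carries a propyl chain. Everything else in the drawings is shared. Each molecule is a four-membered ring of C5, C9, C8 and O1. C5 is a quaternary carbon bearing a methyl group and the varied group, C9 is a ring methylene, C8 is the carbonyl carbon, and O1 is the ring oxygen joining C8 to C5.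

In both reactions the ring comes apart across two opposite sides: C9-C8 breaks and C5-O1 breaks. No new pair of atoms becomes bonded. Instead, C9-C5 rises to a double bond and O1-C8 rises to a double bond.

The changed group is attached directly to C5, so it stands on a reacting atom, at one end of the C5-O1 bond that breaks. In the 4-cyanophenyl member the atom bonded to C5 is a benzene ring carbon, and the cyano group stands para to it, away from the reacting atoms. In the propyl member the atom bonded to C5 is the end carbon of a straight three-carbon chain.

Each reaction gives two products. One is carbon dioxide, built from C8, O1 and the carbonyl oxygen. The other is an alkene with a methylene end at C9, and C5 keeps its methyl group and the changed group.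

Each structure is the one optimised at B3LYP-D3(BJ)/def2-SVP, whatever the level of its energy; every barrier below is an electronic energy in the gas phase; either member's barrier starts from the reactant at its lowest located minimum; a gap is called only where it is larger than 1.0 kcal/mol.

The barriers at B3LYP-D3(BJ)/def2-SVP are 33.2 kcal/mol for the 4-cyanophenyl member and 33.5 kcal/mol for the propyl member, a gap of 0.3 kcal/mol: too close to call.

At ωB97M-V/def2-TZVP the barrier is 39.2 kcal/mol for the 4-cyanophenyl member and 38.0 kcal/mol for the propyl member; the gap is 1.2 kcal/mol, and the lower barrier is the propyl member's.

Between B3LYP-D3(BJ)/def2-SVP and ωB97M-V/def2-TZVP the two barriers move by +6.0 kcal/mol (the 4-cyanophenyl member) and +4.5 kcal/mol (the propyl member); the gap between the two, counted as the propyl member's barrier less the 4-cyanophenyl member's, changes from +0.3 kcal/mol to -1.2 kcal/mol, by 1.5 kcal/mol.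

Among 196 counted pairs that 106 reactions of the class form, by size, the median move is 6.1 kcal/mol for a barrier and 0.8 kcal/mol for a gap, and eight gaps of ten move by 2.0 kcal/mol or less; among the 151 pairs with a called gap at B3LYP-D3(BJ)/def2-SVP the order is the same at ωB97M-V/def2-TZVP for 119, the other way round for 4 and too close to call for 28; this pair is among those counted.

If a further pair of this class is in question, take the gap at B3LYP-D3(BJ)/def2-SVP as the estimate of the gap at ωB97M-V/def2-TZVP, usually to within 2.0 kcal/mol; the barriers themselves move at least twice as far: 6.1 kcal/mol in the median against 0.8 kcal/mol; these numbers are on the change of level alone, not on how true either level is.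

The gap of this pair moves by 1.5 kcal/mol, which lies within the 2.0 kcal/mol of eight in ten; at B3LYP-D3(BJ)/def2-SVP the two are too close to call; at ωB97M-V/def2-TZVP the propyl member has the lower barrier.

How often such an estimate holds was counted on some computed cases of the class; for further cases it may hold less often.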